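`c1coc([C:8](=[O:3])[SiH3:4])n1>>c1coc([C:8][O:3][SiH3:4])n1`

`CC[C:8](=[O:3])[SiH3:4]>>CC[C:8][O:3][SiH3:4]`

As drawn, from left to right, either reaction is a 1,2-shift of silicon from carbon to oxygen in an acylsilane.

Single change: the group on C8, an oxazol-2-yl ring in the oxazol-2-yl member and an ethyl chain in the ethyl member. The ring has five atoms, one oxygen and one nitrogen among them, and reaches C8 through the ring carbon lying between those two. The ethyl chain reaches C8 through its methylene carbon. Each reactant has C8 double-bonded to O3 and single-bonded to Si4, which carries three hydrogens. For both reactions: Si4-O3 forms, Si4-C8 breaks, and C8-O3 drops to a single bond. The varied group sits directly on C8, one end of the bond that breaks, and its own bond to C8 stays in place. Each product is a carbene: C8 keeps two bonds, one to the varied group and one to O3, and O3 links C8 to Si4.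

The numbers compared are electronic energies in the gas phase; no lower barrier is named where the two lie within 1.0 kcal/mol; the zero of both barriers is the reactant at its lowest located minimum; one set of geometries, from B3LYP-D3(BJ)/def2-SVP, serves both levels.

At B3LYP-D3(BJ)/def2-SVP one finds a barrier of 39.4 kcal/mol for the oxazol-2-yl member and of 37.0 kcal/mol for the ethyl member; between the two lies a gap of 2.4 kcal/mol, the ethyl member being the lower.

At ωB97M-V/def2-TZVP, the oxazol-2-yl member has a barrier of 33.5 kcal/mol and the ethyl member one of 29.7 kcal/mol: the ethyl member has the lower one, by 3.8 kcal/mol.

The change from B3LYP-D3(BJ)/def2-SVP to ωB97M-V/def2-TZVP moves the oxazol-2-yl member's barrier by -5.9 kcal/mol and the ethyl member's by -7.3 kcal/mol: the gap (the ethyl member's barrier less the oxazol-2-yl member's) goes from -2.4 kcal/mol to -3.8 kcal/mol and so moves by 1.4 kcal/mol.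

Taking the counted pairs of the class together, 98 pairs of 80 reactions, the sizes of the moves have these medians: 6.8 kcal/mol for a barrier, 0.5 kcal/mol for a gap; for eight of ten gaps the move is 1.0 kcal/mol or less; the order that is called at B3LYP-D3(BJ)/def2-SVP, in 60 pairs, stands at ωB97M-V/def2-TZVP in 54, is turned round in none and is too close to call in 6; the count holds this pair too.

Should a further pair of this class come up, the estimate of the gap at ωB97M-V/def2-TZVP is the gap at B3LYP-D3(BJ)/def2-SVP, to within 1.0 kcal/mol in eight cases of ten; the barriers themselves move at least twice as far: 6.8 kcal/mol in the median against 0.5 kcal/mol; the 1.0 kcal/mol comes from the spread of the gaps' moves and holds nothing of the error of either level.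

The gap of this pair moves by 1.4 kcal/mol, which lies beyond the 1.0 kcal/mol of eight in ten; the order of the two holds, with the ethyl member the lower at B3LYP-D3(BJ)/def2-SVP as at ωB97M-V/def2-TZVP.

How often such an estimate holds was counted on some computed cases of the class; for further cases it may hold less often.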